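`COc1ccc([C:9]#[N+:7][N-:6]/[CH:1]=[CH:3]/C)cc1`

One position varies in this series, the group on C9, and nine groups are tried there: 4-methoxyphenyl, 4-nitrophenyl, trifluoromethyl, ethyl, propyl, methoxymethyl, isopropyl, 4-fluorophenyl and cyclopropyl. The 4-methoxyphenyl member shows the reaction for all of them: `COc1ccc([C:9]#[N+:7][N-:6]/[CH:1]=[CH:3]/C)cc1>>COc1ccc([C:9]2=[N:7][N:6]=[CH:1][C@@H:3]2C)cc1`. Each member starts as an open chain, here `C/[CH:3]=[CH:1]/[N-:6][N+:7]#[C:9]c1ccc(OC)cc1` and, with another group on C9, `C/[CH:3]=[CH:1]/[N-:6][N+:7]#[C:9]C(F)(F)F`. In this chain C9 is triple-bonded to N7, which carries a formal positive charge, and N6, with a formal negative charge, is attached to C1 of the double bond C1-C3. C3 carries a methyl group. The chain closes as C9-C3 forms. As drawn, C9-N7 drops to a double bond, C1-C3 drops to a single bond and N6-C1 rises to a double bond. The product `COc1ccc(C2=NN=C[C@@H]2C)cc1` holds a five-membered ring with two adjacent nitrogen atoms.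

The varied group stays outside this ring, on C9, one of the two carbons of the new bond. Three groups are joined to C9 through a carbon of a benzene ring and differ at the ring position opposite, which bears methoxy, nitro or fluoro: 4-methoxyphenyl, 4-nitrophenyl and 4-fluorophenyl. The other six are joined through a saturated carbon. That carbon carries three fluorine atoms in trifluoromethyl, one oxygen in methoxymethyl, an unbranched chain in ethyl and propyl, and two methyl groups in isopropyl, and in cyclopropyl it belongs to a three-membered ring.

How high is the barrier to this closure, and how far does it shift with the group? How far has the new bond come at the transition state? Does the reaction energy shift as well?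

Energies are given in electronic energy at ωB97M-V/def2-TZVP//B3LYP-D3(BJ)/def2-SVP in the gas phase and a barrier is counted from the minimum at the reactant end of the path, unless something else is named. Two of the phenyl groups make the opening pair: the barrier in electronic energy above the minimum at the reactant end of the path at ωB97M-V/def2-TZVP//B3LYP-D3(BJ)/def2-SVP in the gas phase for the 4-methoxyphenyl member, 12.4 kcal/mol, and that for the 4-nitrophenyl member, 13.3 kcal/mol, are about the same. Set the third beside a saturated group, and the barrier in electronic energy above the minimum at the reactant end of the path at ωB97M-V/def2-TZVP//B3LYP-D3(BJ)/def2-SVP in the gas phase for the 4-fluorophenyl member, 11.9 kcal/mol, and that for the cyclopropyl member, 12.5 kcal/mol, are about the same. Among the saturated groups, the barrier in electronic energy above the minimum at the reactant end of the path at ωB97M-V/def2-TZVP//B3LYP-D3(BJ)/def2-SVP in the gas phase for the trifluoromethyl member, 13.9 kcal/mol, and that for the ethyl member, 14.0 kcal/mol, are about the same. In the same set of six, the barrier in electronic energy above the minimum at the reactant end of the path at ωB97M-V/def2-TZVP//B3LYP-D3(BJ)/def2-SVP in the gas phase for the methoxymethyl member, 13.2 kcal/mol, and that for the isopropyl member, 13.7 kcal/mol, are about the same. The remaining group comes with a barrier for the propyl member of 14.5 kcal/mol in electronic energy above the minimum at the reactant end of the path at ωB97M-V/def2-TZVP//B3LYP-D3(BJ)/def2-SVP in the gas phase. Over all nine groups the calculation leaves a range of 2.6 kcal/mol between the lowest and the highest value of the barrier in electronic energy above the minimum at the reactant end of the path at ωB97M-V/def2-TZVP//B3LYP-D3(BJ)/def2-SVP in the gas phase in the series.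

What of the bonding at the saddle point? The bond orders are of Wiberg's kind, in the IAO basis, at B3LYP-D3(BJ)/def2-SVP. The transition state is early in all nine members. How far has C9-C3 come there? For the phenyl groups, C9-C3 has made 26% of its change in bond order at the transition state of the 4-methoxyphenyl member, C9-C3 has made 27% of its change in bond order at the transition state of the 4-nitrophenyl member and C9-C3 has made 27% of its change in bond order at the transition state of the 4-fluorophenyl member. Among the saturated groups, C9-C3 has made 25% of its change in bond order at the transition state of the trifluoromethyl member, C9-C3 has made 26% of its change in bond order at the transition state of the ethyl member and C9-C3 has made 25% of its change in bond order at the transition state of the methoxymethyl member. Of the others, C9-C3 has made 26% of its change in bond order at the transition state of the propyl member, C9-C3 has made 25% of its change in bond order at the transition state of the isopropyl member and C9-C3 has made 25% of its change in bond order at the transition state of the cyclopropyl member.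

Now the reaction energies. The calculation gives a reaction energy of -48.6 kcal/mol in electronic energy between the minima at the two ends of the path at ωB97M-V/def2-TZVP//B3LYP-D3(BJ)/def2-SVP in the gas phase for the 4-methoxyphenyl member and a reaction energy of -49.8 kcal/mol in electronic energy between the minima at the two ends of the path at ωB97M-V/def2-TZVP//B3LYP-D3(BJ)/def2-SVP in the gas phase for the 4-nitrophenyl member. Beside these stands a reaction energy of -49.9 kcal/mol in electronic energy between the minima at the two ends of the path at ωB97M-V/def2-TZVP//B3LYP-D3(BJ)/def2-SVP in the gas phase for the 4-fluorophenyl member. Among the saturated groups there are a reaction energy of -51.2 kcal/mol in electronic energy between the minima at the two ends of the path at ωB97M-V/def2-TZVP//B3LYP-D3(BJ)/def2-SVP in the gas phase for the trifluoromethyl member and a reaction energy of -48.1 kcal/mol in electronic energy between the minima at the two ends of the path at ωB97M-V/def2-TZVP//B3LYP-D3(BJ)/def2-SVP in the gas phase for the ethyl member. Next come a reaction energy of -47.9 kcal/mol in electronic energy between the minima at the two ends of the path at ωB97M-V/def2-TZVP//B3LYP-D3(BJ)/def2-SVP in the gas phase for the propyl member and a reaction energy of -48.6 kcal/mol in electronic energy between the minima at the two ends of the path at ωB97M-V/def2-TZVP//B3LYP-D3(BJ)/def2-SVP in the gas phase for the methoxymethyl member. Then there are a reaction energy of -47.2 kcal/mol in electronic energy between the minima at the two ends of the path at ωB97M-V/def2-TZVP//B3LYP-D3(BJ)/def2-SVP in the gas phase for the isopropyl member and a reaction energy of -48.7 kcal/mol in electronic energy between the minima at the two ends of the path at ωB97M-V/def2-TZVP//B3LYP-D3(BJ)/def2-SVP in the gas phase for the cyclopropyl member. Does the reaction energy go along with the barrier here? Among the nine members, in seven of the ten pairs that differ in both, the lower barrier in electronic energy above the minimum at the reactant end of the path at ωB97M-V/def2-TZVP//B3LYP-D3(BJ)/def2-SVP in the gas phase goes with the lower reaction energy between the minima at the two ends of the path, in the other three with the higher: the two do not go one way together; in six further pairs the barrier differs though the reaction energy does not.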